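In `CC(C)(C)[S@:4](=[O:1])[S:5][CH2:3]c1cccc(Cl)c1>>CC(C)(C)[S:4][OH:1].Clc1cccc([CH:3]=[S:5])c1` the bond to be made is H3-O1, and the bonds to be broken are H3-C3 and S5-S4. The step drawn here, read from left to right, is a syn elimination of a thiosulfinate over five centres, giving a thiocarbonyl compound and a sulfenic acid. The reactant `CC(C)(C)[S@:4](=[O:1])[S:5][CH2:3]c1cccc(Cl)c1` is a single molecule in which two sulfur atoms are joined to each other. S4 is the sulfinyl sulfur: it bears a tert-butyl group, the doubly bonded oxygen O1 and the second sulfur, S5, and it is drawn as a stereocentre with a defined configuration. S5 is a divalent sulfur that links S4 to C3. C3 is a benzylic methylene carbon: besides S5 it carries two hydrogens, one of which is H3, and a phenyl ring with a chlorine atom meta to C3. The oxygen that receives H3 and the carbon that gives it up are linked through the two sulfur atoms. At the saddle point the reacting atoms O1, S4, S5, C3 and H3 form a ring of five atoms. In the thiocarbonyl compound `[S:5]=[CH:3]c1cccc(Cl)c1`, C3-S5 rises to a double bond; C3 now bears one hydrogen and the chlorophenyl ring, and S5 is bonded to C3 alone. In the sulfenic acid `CC(C)(C)[S:4][OH:1]`, S4-O1 drops to a single bond; O1 now bears the former H3, and S4 now bears the tert-butyl group and O1. Electronic energies in the gas phase, barriers from the reactant at its lowest located minimum; both levels on geometries from B3LYP-D3(BJ)/def2-SVP. 21.9 kcal/mol at M06-2X/def2-TZVP, 24.1 kcal/mol at ωB97M-V/def2-TZVP: this step's barrier moves by +2.2 kcal/mol between the two. In its class 96 steps are computed alike, median move +2.1 kcal/mol; the middle eight tenths reach from +1.8 kcal/mol to +2.2 kcal/mol: this step lies at the upper edge of that span. Take the barrier at M06-2X/def2-TZVP of a next step computed alike and add the median of its class; the barrier at ωB97M-V/def2-TZVP should lie within 0.3 kcal/mol of that: of the steps counted, eight of ten or more bear that out. The bare distance between this step's two barriers is 2.2 kcal/mol; once the median is added the distance is 0.1 kcal/mol (the sum: 24.0 kcal/mol): within the allowance. This step is itself among the 96 steps counted.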